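In `C[Si](C)(C)O[C:2]1=[CH:4][CH:3]=[CH:8][CH2:7][S:5]1>>C[Si](C)(C)O[C:2](/[CH:4]=[CH:3]\[CH:8]=[CH2:7])=[S:5]`, a trimethylsilyloxy group sits on C2, which is also bonded to the ring sulfur S5, and C7, the other neighbour of S5, is a methylene carbon with two hydrogens. The step drawn here, read from left to right, is a six-electron ring opening of a 2H-thiopyran, in which the bond from sulfur to the saturated ring carbon breaks, to an open-chain thiocarbonyl compound with a cis middle double bond. The reactant is a six-membered ring made of S5, C2, C4, C3, C8 and C7, drawn with a double bond between C2 and C4 and another between C3 and C8. Each of C4, C3 and C8 carries one hydrogen, and S5 carries no group beyond its two ring bonds. The S5-C7 bond breaks, which opens the ring. The S5-C2 bond rises to a double bond. The C7-C8 bond rises to a double bond. The C3-C4 bond rises to a double bond. The C8-C3 bond drops to a single bond, and the C4-C2 bond drops to a single bond. In the product, S5 is a terminal atom with C2 as its one neighbour, and C7 is the methylene end of the chain. In this class one molecule passes through the saddle point; level, geometries and harmonic frequencies: B3LYP-D3(BJ)/def2-SVP, gas phase; both barriers count from the reactant at its lowest located minimum. A barrier with zero-point energy is the electronic barrier plus the change in the energy that vibrations retain at absolute zero. The electronic barrier of this step, 18.8 kcal/mol, becomes 17.7 kcal/mol with zero-point energy: the correction amounts to -1.1 kcal/mol. 53 steps of the class are counted: their median correction is -1.4 kcal/mol, and four of five run from -1.5 kcal/mol to -1.2 kcal/mol; this step's correction lies over that range. With only the electronic barrier of a further step in hand: take off 1.4 kcal/mol, keep 0.2 kcal/mol as margin; at least four of five counted steps lay inside. For this step the median correction gives 17.4 kcal/mol, the computed barrier 17.7 kcal/mol: a gap of 0.3 kcal/mol, outside the margin. B3LYP-D3(BJ)/def2-SVP puts this step's electronic barrier too low: on the same geometries ωB97M-V/def2-TZVP gives 26.4 kcal/mol.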